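The bonds to make and break stand in one drawing: `C1CC[CH:7]=[N+:8]([O-:1])C1.C[N:2]=[CH2:5]>>C[N:2]1[O:1][N:8]2CCCC[C@@H:7]2[CH2:5]1`. C7-C5 forms. O1-N2 forms. C7-N8 drops to a single bond. C5-N2 drops to a single bond. I look at the two partners in that drawing. The dipole `C1CC[CH:7]=[N+:8]([O-:1])C1` holds a ring of six atoms, with C7 and N8 in it. N8 carries a formal plus charge and O1 a formal minus charge. C7 carries one hydrogen. The imine `C[N:2]=[CH2:5]` has a methyl group on N2, and C5 is a methylene end.

That drawing joins C7 to C5 and O1 to N2, and its product is `CN1C[C@H]2CCCCN2O1`. This is the exo carbon to dipole carbon path. The endo carbon to dipole carbon path makes the same two bonds and gives `CN1C[C@@H]2CCCCN2O1`. For the endo carbon to dipole carbon path and for the exo carbon to dipole carbon path alike: this way round is one of two ways in which these two partners could add; calculation alone does not settle which way such partners take in an experiment.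

The partners can also add the other way round, and that drawing is `C1CC[CH:7]=[N+:8]([O-:1])C1.C[N:2]=[CH2:5]>>C[N:2]1[C@H:7]2CCCC[N:8]2[O:1][CH2:5]1`. Now C7-N2 forms and O1-C5 forms. C7-N8 drops to a single bond, and N2-C5 drops to a single bond. The exo carbon to dipole oxygen path gives `CN1CON2CCCC[C@H]12`. The endo carbon to dipole oxygen path gives `CN1CON2CCCC[C@@H]12`. For each way round, the exo and endo products are drawn as mirror images, but the hand drawn is arbitrary: each path gives both enantiomers. Each of the four products keeps the ring of six atoms and adds a ring of five atoms.

So I have four paths and three things to settle. I fix my terms: by bond order is meant the Wiberg bond order in the IAO basis, by charge the IAO charge, at B3LYP-D3(BJ)/def2-SVP. How far have the new bonds come at each transition state? How high is each barrier? What goes along with the barrier?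

I begin with the exo carbon to dipole carbon path. Its transition state has 1.91 Å for C7-C5 and 2.17 Å for O1-N2 at the transition state of the exo carbon to dipole carbon path. Which of the two new bonds has come further? C7-C5 is further along than O1-N2 at the transition state of the exo carbon to dipole carbon path. Now the endo carbon to dipole carbon path, whose optimised structure has 1.88 Å for C7-C5 and 2.19 Å for O1-N2 at the transition state of the endo carbon to dipole carbon path. Which has come further on this path? At the transition state of the endo carbon to dipole carbon path, O1-N2 is less advanced than C7-C5.

Now the other way round, on the exo carbon to dipole oxygen path. The calculation finds 2.05 Å for C7-N2 and 1.95 Å for O1-C5 at the transition state of the exo carbon to dipole oxygen path. Which has come further here? O1-C5 and C7-N2 are about equally far along at the transition state of the exo carbon to dipole oxygen path. The endo carbon to dipole oxygen path has 1.98 Å for C7-N2 and 2.02 Å for O1-C5 at the transition state of the endo carbon to dipole oxygen path. Where along the path do these saddle points stand? The transition state is central in all four paths.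

Now the energies: the level here is ωB97M-V/def2-TZVP//B3LYP-D3(BJ)/def2-SVP in the gas phase and the kind of energy electronic energy, save where another is named; a barrier is measured from the separated molecules. All four paths start from the same separated molecules, and in rising order of the barrier in electronic energy above the separated molecules at ωB97M-V/def2-TZVP//B3LYP-D3(BJ)/def2-SVP in the gas phase: the endo carbon to dipole oxygen path, 7.6 kcal/mol, and the exo carbon to dipole oxygen path, 7.7 kcal/mol, about the same; the exo carbon to dipole carbon path, 17.9 kcal/mol; the endo carbon to dipole carbon path, 26.6 kcal/mol.

I take the two paths that join O1 to C5 as a pair. The barrier in electronic energy above the separated molecules at ωB97M-V/def2-TZVP//B3LYP-D3(BJ)/def2-SVP in the gas phase of the endo carbon to dipole oxygen path and that of the exo carbon to dipole oxygen path lie 0.1 kcal/mol apart, which counts as about the same. On that pair, the endo carbon to dipole oxygen path and the exo carbon to dipole oxygen path lie too close to name a winner. Across the fork, I also want the gaps to the other two paths. The barrier in electronic energy above the separated molecules at ωB97M-V/def2-TZVP//B3LYP-D3(BJ)/def2-SVP in the gas phase of the exo carbon to dipole carbon path lies 10.3 kcal/mol above that of the endo carbon to dipole oxygen path. The barrier in electronic energy above the separated molecules at ωB97M-V/def2-TZVP//B3LYP-D3(BJ)/def2-SVP in the gas phase of the endo carbon to dipole carbon path lies 19.0 kcal/mol above that of the endo carbon to dipole oxygen path.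

What differs at these transition states? I start with the charge on C7. In rising order of the charge on C7 at the transition state: the exo carbon to dipole carbon path, -0.04 e, and the endo carbon to dipole carbon path, -0.03 e, about the same; the endo carbon to dipole oxygen path, 0.03 e, and the exo carbon to dipole oxygen path, 0.04 e, about the same. Does the charge on C7 at the transition state go with the barrier?

Among the four paths, in every pair that differs in both, the lower barrier in electronic energy above the separated molecules at ωB97M-V/def2-TZVP//B3LYP-D3(BJ)/def2-SVP in the gas phase goes with the more positive charge on C7 at the transition state; in one further pair the barrier differs though that charge does not.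

Now the charge on O1. In rising order of the charge on O1 at the transition state: the endo carbon to dipole oxygen path, -0.47 e; the exo carbon to dipole oxygen path, -0.44 e; the exo carbon to dipole carbon path, -0.39 e, and the endo carbon to dipole carbon path, -0.38 e, about the same. Does the charge on O1 at the transition state go with the barrier?

Among the four paths, in every pair that differs in both, the lower barrier in electronic energy above the separated molecules at ωB97M-V/def2-TZVP//B3LYP-D3(BJ)/def2-SVP in the gas phase goes with the more negative charge on O1 at the transition state; in one further pair the barrier differs though that charge does not.

Now the reaction energies. In rising order of the reaction energy in electronic energy between the separate, relaxed molecules of the two sides at ωB97M-V/def2-TZVP//B3LYP-D3(BJ)/def2-SVP in the gas phase: the exo carbon to dipole oxygen path, -28.9 kcal/mol; the endo carbon to dipole oxygen path, -25.4 kcal/mol; the endo carbon to dipole carbon path, -3.2 kcal/mol, and the exo carbon to dipole carbon path, -3.0 kcal/mol, about the same. For each way round, the gap between the mirror-image exo and endo products can only come from the conformers computed. Does the reaction energy go with the barrier?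

Among the four paths, in every pair that differs in both, the lower barrier in electronic energy above the separated molecules at ωB97M-V/def2-TZVP//B3LYP-D3(BJ)/def2-SVP in the gas phase goes with the lower reaction energy between the separate, relaxed molecules of the two sides; in one further pair the barrier differs though the reaction energy does not.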